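The labelled reaction `[CH:4]#[N+:3][O-:5].COC(=O)[C:7]#[C:6]C(C)(C)C>>COC(=O)[c:7]1[cH:4][n:3][o:5][c:6]1C(C)(C)C` calls for two new bonds, C4-C7 and O5-C6, and for a loss of bond order in C4-N3 and C7-C6. As drawn, from left to right, this step is a 1,3-dipolar cycloaddition of a nitrile oxide to an alkyne. One partner is the parent nitrile oxide, a chain of three heavy atoms: C4, N3 and O5. C4 carries one hydrogen and is joined to N3 by a triple bond. N3 bears a formal positive charge, and O5, attached to N3 by a single bond, bears a formal negative charge. The other partner is an alkyne with a different group on each end. C7 bears a methyl ester group, attached through its carbonyl carbon, and C6 bears a tert-butyl group, attached through its quaternary carbon. Neither alkyne carbon carries a hydrogen. The pairing as drawn joins the carbon end of the nitrile oxide, C4, to the ester-bearing alkyne carbon C7, and its oxygen end, O5, to the tert-butyl-bearing carbon C6. No bond breaks as drawn and no atom leaves: every atom of both partners is found in the one product. With the product drawn in alternating bonds, C4-N3 is a double bond where the nitrile oxide has a triple bond, and C7-C6 is a double bond where the alkyne has a triple bond. The new molecule is an isoxazole, a five-membered ring of O5, N3, C4, C7 and C6, and both formal charges are gone. C4 keeps its hydrogen, C7 holds the ester group, and C6 holds the tert-butyl group beside the ring oxygen. Geometries from B3LYP-D3(BJ)/def2-SVP; on them electronic energies in the gas phase, barriers from the separated molecules. At M06-2X/def2-TZVP this step's barrier is 15.4 kcal/mol, at ωB97M-V/def2-TZVP 13.2 kcal/mol: a move by -2.2 kcal/mol. Of its class 111 steps are computed alike: for them that move has a median of -2.9 kcal/mol, and eight of ten lie between -3.8 kcal/mol and -1.5 kcal/mol: this step lies inside that span. In eight of ten or more of these steps the class's median, added to the barrier at M06-2X/def2-TZVP, gave the barrier at ωB97M-V/def2-TZVP to within 1.4 kcal/mol: on a next step of the class computed alike allow for that much. For this step the sum is 12.5 kcal/mol and the barrier at ωB97M-V/def2-TZVP 13.2 kcal/mol: 0.7 kcal/mol apart, within the allowance; with nothing added the two barriers lie 2.2 kcal/mol apart; this step is one of the 111 steps counted.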